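The bonds to be made in `Clc1ccc([C:4]([CH:6]=[C:5]=[O:3])=[O:8])cc1.C[C:9]#[C:10]C>>C[c:9]1[o:8][c:4](-c2ccc(Cl)cc2)[cH:6][c:5](=[O:3])[c:10]1C` are O8-C9 and C5-C10, and no bond is broken outright. As drawn, from left to right, this step is a [4+2] cycloaddition of an alpha-oxoketene with an alkyne to a 4H-pyran-4-one.

In the alpha-oxoketene `[O:3]=[C:5]=[CH:6][C:4](=[O:8])c1ccc(Cl)cc1`, O8 is the ketone oxygen, double-bonded to C4. C4 also bears a benzene ring with a chlorine para to C4, and a single bond joins C4 to C6. C6 carries one hydrogen and is double-bonded to C5, and C5 is double-bonded to O3: C6, C5 and O3 make up the ketene end of the molecule. The four atoms O8, C4, C6 and C5 form the stretch that takes up the alkyne, with O8 and C5 at its two ends. In the other reactant, `C[C:9]#[C:10]C`, a triple bond joins C9 and C10, and each of these carbons bears one methyl group.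

O8 bonds to C9, and C5 bonds to C10. O8-C4 drops to a single bond, C4-C6 rises to a double bond, C6-C5 drops to a single bond, and C9-C10 drops to a double bond. O3-C5 is drawn as a double bond on both sides of the arrow. Every heavy atom of both reactants ends up in `C[c:9]1[o:8][c:4](-c2ccc(Cl)cc2)[cH:6][c:5](=[O:3])[c:10]1C`. What is new in this product is a six-membered ring of O8, C9, C10, C5, C6 and C4, with O8 as the ring oxygen between C4 and C9. C5 is now a ring ketone carbon bearing O3, C4 keeps the chlorophenyl ring, C6 its hydrogen, and C9 and C10 their methyl groups.

The geometries come from B3LYP-D3(BJ)/def2-SVP; the barriers, electronic energies in the gas phase, count from the separated molecules. Between B3LYP/def2-SVP and B3LYP-D3(BJ)/def2-SVP this step's barrier moves by -6.9 kcal/mol: from 20.0 kcal/mol to 13.1 kcal/mol. Over 47 steps of the class, computed alike, that change has a median of -5.9 kcal/mol; its middle eight tenths run from -7.9 kcal/mol to -5.5 kcal/mol: this step lies inside that span. A next step of this class computed alike: its barrier at B3LYP/def2-SVP plus the class's median, give or take 2.0 kcal/mol, is what to expect at B3LYP-D3(BJ)/def2-SVP: it held in eight of ten or more of these steps. Tried on this step: 14.1 kcal/mol expected, 13.1 kcal/mol found at B3LYP-D3(BJ)/def2-SVP: off by 1.0 kcal/mol, inside the allowance. With the geometries unchanged, a better level, ωB97M-V/def2-TZVP, gives this step a barrier of 20.6 kcal/mol.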